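`Fc1ccc([C:2]#[N+:6][O-:1])cc1.FC(F)(F)[C:5]#[CH:7]>>Fc1ccc(-[c:2]2[n:6][o:1][c:5](C(F)(F)F)[cH:7]2)cc1`

`C[Si](C)(C)[C:2]#[N+:6][O-:1].FC(F)(F)[C:5]#[CH:7]>>C[Si](C)(C)[c:2]1[n:6][o:1][c:5](C(F)(F)F)[cH:7]1`

One class holds both reactions shown: taken from left to right as drawn, either one is a 1,3-dipolar cycloaddition of a nitrile oxide to an alkyne.

The single change between the two structures is the group on C2: the 4-fluorophenyl member carries a 4-fluorophenyl group there, the trimethylsilyl member a trimethylsilyl group. On the left-hand side of each reaction stand two molecules. One is the nitrile oxide, a chain of C2, N6 and O1 with a formal positive charge on N6 and a formal negative charge on O1. The other is the alkyne, with a triple bond between C5 and C7, a trifluoromethyl group on C5 and a hydrogen on C7. On the right-hand side stands one molecule without formal charges, built on a five-membered ring that runs C2, N6, O1, C5, C7 and back to C2.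

The right-hand side has two bonds that the left-hand side lacks: C2-C7 forms between the nitrile oxide carbon and the alkyne carbon bearing hydrogen, and O1-C5 forms between the oxygen and the alkyne carbon bearing the trifluoromethyl group. Gone are the triple bonds C2-N6 and C7-C5; each of these atom pairs remains bonded within the ring.

The varied group sits directly on C2, an atom whose bonds change, on both sides of the reaction. A ring carbon of the 4-fluorophenyl group is bonded to C2, and its fluorine stands on the opposite carbon of that ring. In the trimethylsilyl group the silicon atom is bonded to C2, and the three methyl groups stand on silicon.

A difference of 1.0 kcal/mol or less is too close to call; above that, the lower reaction energy is the more negative or less positive one; reactants and products keep the structures optimised at B3LYP-D3(BJ)/def2-SVP, at whichever level their energy is computed; for both members the reaction energy is taken between the separate, relaxed molecules of the two sides, right-hand side less left-hand side; only the level changes; the reaction energies stay electronic and in the gas phase.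

Taken at B3LYP-D3(BJ)/def2-SVP, the reaction energy is -83.4 kcal/mol in the 4-fluorophenyl member's case and -69.8 kcal/mol in the trimethylsilyl member's; the two differ by 13.6 kcal/mol, with the 4-fluorophenyl member the lower.

The 4-fluorophenyl member's reaction energy at ωB97M-V/def2-TZVP amounts to -86.7 kcal/mol, the trimethylsilyl member's to -71.8 kcal/mol; the two differ by 14.9 kcal/mol, with the 4-fluorophenyl member the lower.

Subtracting the 4-fluorophenyl member's reaction energy from the trimethylsilyl member's gives the energy of a formal exchange: the trimethylsilyl member's reaction forwards, the 4-fluorophenyl member's backwards.

Between B3LYP-D3(BJ)/def2-SVP and ωB97M-V/def2-TZVP the shifts in reaction energy are -3.3 kcal/mol for the 4-fluorophenyl member, -2.0 kcal/mol for the trimethylsilyl member; that takes the difference from +13.6 kcal/mol to +14.9 kcal/mol: a change of 1.3 kcal/mol.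

For 245 counted pairs from 172 reactions of the class, by size, reaction energies shift by 3.2 kcal/mol in the median and differences change by 0.5 kcal/mol; eight in ten differences change by no more than 1.1 kcal/mol; of 156 pairs with a lower member at B3LYP-D3(BJ)/def2-SVP, that member is still the lower at ωB97M-V/def2-TZVP in 135, the other one in none, and the call is too close in 21; this pair is one of the pairs counted for the class.

Given a further pair from this class, take the difference at ωB97M-V/def2-TZVP to be its value at B3LYP-D3(BJ)/def2-SVP: within 1.1 kcal/mol of that value eight times out of ten; of the 156 ranked pairs the ranking survives in 135; a difference changes by 0.5 kcal/mol in the median, a reaction energy on its own shifts by 3.2 kcal/mol: at least twice as much; the 1.1 kcal/mol reflects how the differences scatter, not how accurate either level is.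

This pair's own difference changes by 1.3 kcal/mol between the two settings, outside the rule's 1.1 kcal/mol; at B3LYP-D3(BJ)/def2-SVP as at ωB97M-V/def2-TZVP, the lower reaction energy belongs to the 4-fluorophenyl member.

How often such an estimate holds was counted on some computed cases of the class; for further cases it may hold less often.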